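I look at the drawn groups before anything else. The diazo compound `Clc1ccc([CH:4]=[N+:5]=[N-:9])cc1` has C4 at one end of its chain, and C4 carries one hydrogen and the chlorophenyl ring. N5 sits in the middle of the chain and N9 at its other end. The alkyne `CS[C:8]#[C:3]C` has two different ends: C8 carries the methylthio group and C3 carries a methyl group. So the two ends of the chain can meet the two ends of the triple bond in two ways. I write both down.

One way is `Clc1ccc([CH:4]=[N+:5]=[N-:9])cc1.CS[C:8]#[C:3]C>>CS[C:8]1=[C:3](C)[C@H:4](c2ccc(Cl)cc2)[N:5]=[N:9]1`. There C4-C3 forms and N9-C8 forms. C4 ends up bonded to the methyl-bearing carbon, and the sulfur-bearing carbon ends up bonded to nitrogen. I call this the methylthio-bearing carbon at nitrogen path. The other way is `Clc1ccc([CH:4]=[N+:5]=[N-:9])cc1.CS[C:8]#[C:3]C>>CS[C:8]1=[C:3](C)[N:9]=[N:5][C@H:4]1c1ccc(Cl)cc1`. There C4-C8 forms and N9-C3 forms. C4 now stands next to the sulfur-bearing carbon, and the methyl-bearing carbon carries nitrogen. This is the methylthio-bearing carbon at carbon path. Each product is a five-membered ring, with C3 and C8 joined by a double bond and N5 and N9 joined by a double bond.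

From the structures one would expect C4 to be the nucleophilic end of the chain. The forecaster reasoned that the sulfur group would make C3 the best partner for C4. The forecaster reasoned that sulfur would accommodate the charge arriving on C8. The forecaster thought that the other pairing would set the aryl ring beside the methylthio group, and that the weaker nitrogen end would have to attack the methyl-bearing carbon. The forecaster expected that the methylthio-bearing carbon at nitrogen path would have the lower barrier.

Energies are given in electronic energy at ωB97M-V/def2-TZVP//B3LYP-D3(BJ)/def2-SVP in the gas phase and a barrier is counted from the separated molecules, unless something else is named. As for the two barriers, the blind forecast that the methylthio-bearing carbon at nitrogen path would have the lower barrier does not hold: the barrier in electronic energy above the separated molecules at ωB97M-V/def2-TZVP//B3LYP-D3(BJ)/def2-SVP in the gas phase on the methylthio-bearing carbon at nitrogen path, 15.8 kcal/mol, and that on the methylthio-bearing carbon at carbon path, 15.6 kcal/mol, are about the same.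

I want the gap as a number. The barrier in electronic energy above the separated molecules at ωB97M-V/def2-TZVP//B3LYP-D3(BJ)/def2-SVP in the gas phase of the methylthio-bearing carbon at carbon path and that of the methylthio-bearing carbon at nitrogen path lie 0.2 kcal/mol apart, which counts as about the same. The methylthio-bearing carbon at carbon path and the methylthio-bearing carbon at nitrogen path lie too close to name a winner.

Now I go inside the transition states. On both paths the reacting atoms form a ring of five atoms. By bond order is meant the Wiberg bond order in the IAO basis, by charge the IAO charge, at B3LYP-D3(BJ)/def2-SVP. The transition state is early in both paths.

I take the new bonds one path at a time, starting with the pairing of C4 with C3. C4-C3 has covered 31% of the way to its product bond order at the transition state of the methylthio-bearing carbon at nitrogen path, and N9-C8 has covered 23% of the way to its product bond order. Now the pairing of C4 with C8 and N9 with C3. C4-C8 has covered 28% of the way to its product bond order at the transition state of the methylthio-bearing carbon at carbon path, and N9-C3 has covered 25% of the way to its product bond order.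

What about charge? I begin with the two ends of the diazo chain. The two paths are about the same in the charge on C4 and the charge on N9, all at the transition state. I turn to the alkyne carbons, one path at a time. The calculation places -0.09 e on C3 at the transition state of the methylthio-bearing carbon at nitrogen path and -0.26 e on C8. The rival pairing has -0.08 e on C3 at the transition state of the methylthio-bearing carbon at carbon path and -0.25 e on C8.

Then the products, with both rings closed. For the two rings, the reaction energy in electronic energy between the separate, relaxed molecules of the two sides at ωB97M-V/def2-TZVP//B3LYP-D3(BJ)/def2-SVP in the gas phase on the methylthio-bearing carbon at carbon path, -54.6 kcal/mol, is lower than that on the methylthio-bearing carbon at nitrogen path, -53.2 kcal/mol.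

I return to the two barriers for one check. The barrier in electronic energy above the separated molecules at B3LYP-D3(BJ)/def2-SVP in the gas phase on the methylthio-bearing carbon at nitrogen path, 12.5 kcal/mol, and that on the methylthio-bearing carbon at carbon path, 11.9 kcal/mol, are about the same.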